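I start from the drawing: `COC(=O)[N:9]=[N+:3]=[N-:4].C[C:8](C)=[CH:5]C(=O)C(F)(F)F>>COC(=O)[N:9]1[N:3]=[N:4][C:8](C)(C)[C@H:5]1C(=O)C(F)(F)F`. N9 carries the ester group. N9 is bonded to N3, and N3 to the terminal N4. C8 carries two methyl groups. C5 carries one hydrogen and the trifluoromethyl ketone. C5 and C8 share the double bond. Now the changes. Two bonds form: N9-C5 and N4-C8. N9-N3 drops to a single bond. C5-C8 drops to a single bond. The new ring holds N9, N3, N4, C8 and C5, which makes five atoms.

As drawn, from left to right, this step is a 1,3-dipolar cycloaddition of an azide to an alkene.

How high should the barrier be? The forecaster reasoned that the ester group on N9 would make the azide electron-poor. It reasoned that the trifluoromethyl ketone on C5 would make the alkene electron-poor as well. Two such partners should have no good match, and the orbital interaction between them should be weak. The barrier should then sit high. The two methyl groups on C8 should push it up further at the forming N4-C8 bond.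

And the reaction energy? Trading two pi bonds for two new single bonds should run well downhill. The quaternary centre at C8 should eat part of that gain, and the lost conjugation between alkene and ketone should eat more. The weak nitrogen-nitrogen single bonding in the ring should cost something too. The forecaster concluded that the step would stay exothermic.

I need one convention before any energy: what follows is electronic energy at ωB97M-V/def2-TZVP on geometries from B3LYP-D3(BJ)/def2-SVP in the gas phase, with each barrier counted from the separated molecules, wherever nothing else is named.

Now the climb itself. The calculation finds a barrier that comes to 23.5 kcal/mol above the separated molecules, in electronic energy at ωB97M-V/def2-TZVP//B3LYP-D3(BJ)/def2-SVP in the gas phase. The blind forecast of 24.0 kcal/mol for the barrier in electronic energy above the separated molecules at ωB97M-V/def2-TZVP//B3LYP-D3(BJ)/def2-SVP in the gas phase turned out 0.5 kcal/mol too high, which counts as a hit.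

Next I ask how that number depends on the method. With the saddle point and the minima on both sides kept as optimised at B3LYP-D3(BJ)/def2-SVP, the barrier in electronic energy above the separated molecules in the gas phase comes to 15.2 kcal/mol at B3LYP-D3(BJ)/def2-SVP, 21.8 kcal/mol at M06-2X/6-311+G(d,p), 21.6 kcal/mol at PBE0-D3(BJ)/def2-TZVP, 23.1 kcal/mol at ωB97X-D/6-311+G(d,p) and 23.5 kcal/mol at ωB97M-V/def2-TZVP. I take the shifts one at a time. One: going from B3LYP-D3(BJ)/def2-SVP to M06-2X/6-311+G(d,p)//B3LYP-D3(BJ)/def2-SVP, in electronic energy in the gas phase, raises the barrier, counted from the separated molecules, by 6.6 kcal/mol. Another: going from B3LYP-D3(BJ)/def2-SVP to PBE0-D3(BJ)/def2-TZVP//B3LYP-D3(BJ)/def2-SVP, in electronic energy in the gas phase, raises the barrier, counted from the separated molecules, by 6.4 kcal/mol. The third: going from B3LYP-D3(BJ)/def2-SVP to ωB97X-D/6-311+G(d,p)//B3LYP-D3(BJ)/def2-SVP, in electronic energy in the gas phase, raises the barrier, counted from the separated molecules, by 7.9 kcal/mol.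

Last I look at the surroundings. There are two solvents and two continuum models, which makes four shifts. I begin with the polar solvent: at B3LYP-D3(BJ)/def2-SVP, in electronic energy, a conductor-like polarizable continuum model of acetonitrile in place of the gas phase raises the barrier, counted from the separated molecules, by 2.4 kcal/mol. With the other model, at B3LYP-D3(BJ)/def2-SVP, in electronic energy, the SMD (solvation model based on density) continuum model of acetonitrile in place of the gas phase moves the barrier, counted from the separated molecules, by 0.7 kcal/mol: the two values count as about the same. I turn to the second solvent: at B3LYP-D3(BJ)/def2-SVP, in electronic energy, a conductor-like polarizable continuum model of toluene in place of the gas phase raises the barrier, counted from the separated molecules, by 1.4 kcal/mol. Its other model completes the set: at B3LYP-D3(BJ)/def2-SVP, in electronic energy, the SMD (solvation model based on density) continuum model of toluene in place of the gas phase moves the barrier, counted from the separated molecules, by 0.1 kcal/mol: the two values count as about the same.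

Where does the step lead? The step has a -27.1 kcal/mol reaction energy between the separate, relaxed molecules of the two sides, in electronic energy at ωB97M-V/def2-TZVP//B3LYP-D3(BJ)/def2-SVP in the gas phase. The blind forecast of -20.0 kcal/mol for the reaction energy in electronic energy between the separate, relaxed molecules of the two sides at ωB97M-V/def2-TZVP//B3LYP-D3(BJ)/def2-SVP in the gas phase turned out 7.1 kcal/mol too high. The path has a -18.6 kcal/mol reaction energy between the minima at the two ends of the path, in electronic energy at ωB97M-V/def2-TZVP//B3LYP-D3(BJ)/def2-SVP in the gas phase. The geometry's own method has a -12.4 kcal/mol reaction energy between the minima at the two ends of the path, in electronic energy at B3LYP-D3(BJ)/def2-SVP in the gas phase.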